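The molecule is a chain of rings: a cyclohexane joined through an amine nitrogen to a pyrimidine, and that pyrimidine joined by a bond from carbon to carbon to a pyrrole fused with a pyridine. Here it is: `c1(nc([NH:5][C@@H:8]2[CH2:4][CH2:1][C@@H:6]([CH2:7][CH2:2]2)[O:3]C)ncc1)-c1c[nH]c2ncccc21`. No bond forms or breaks: this is a cyclohexane ring leaving its chair. The ring that moves is C6-C1-C4-C8-C2-C7; follow it round and each atom is bonded to the next, with C7 back to C6. OrbMol v2 (a neural network potential) gave structures and energies. The aromatic rings all lie outside the moving part. The cyclohexane carries a methoxy group through O3 on C6. Across the ring, C8 carries N5, and N5 carries the whole aromatic arm, with the pyrrole keeping its hydrogen on nitrogen. C1, C4, C2 and C7 bear hydrogens alone.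

The drawing fixes which face of the ring each group takes, yet it leaves open how they stand once the ring has folded. Which group is axial in the chair, and which equatorial? Must a chair with an axial group be the lower of the ring's pair? What shape does the ring reach on leaving the chair, how deeply is it puckered along the way, and how far up is the saddle?

Take the starting shape first. In the chair, O3 on C6 is axial and N5 on C8 is equatorial. A chair with an axial group need not be the lower of the ring's two chairs. The ring begins as a chair and finishes as a twist-boat. In the chair the ring's puckering amplitude is 0.58 Å, at the saddle point 0.59 Å, in the twist-boat 0.79 Å.

The potential imitates ωB97M-V/def2-TZVPD. Now for the energies of this step. Numbers mean gas-phase electronic energy, counted from the starting minimum, if nothing else is said. The ring makes a climb of 11.1 kcal/mol in electronic energy to the saddle point, and with thermal terms added it meets a barrier of 11.1 kcal/mol in free energy at 298 K, low modes after Grimme. The path was traced from a single initial conformer. Counted from the start, the final form is 5.8 kcal/mol higher in electronic energy. In free energy at 298 K, the end minus the start is 5.5 kcal/mol. The twist-boat faces a return barrier of 5.3 kcal/mol in electronic energy. This is the first leg of a ring inversion; the way on to the other chair was not computed.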